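I have two bonds to make in `COC[N:7]=[N+:8]=[N-:6].FC(F)(F)OC[C:2]#[CH:5]>>COC[n:7]1[n:8][n:6][cH:5][c:2]1COC(F)(F)F`: N7-C2 and N6-C5. I break no bond outright. C2-C5 is a triple bond on the left and stays a bond in the ring. N8-N6 stays a bond as well. N7 carries the methoxymethyl group. C2 carries the chain that ends in the trifluoromethyl group, and C5 keeps its hydrogen. N7 is joined to C2 and N6 to C5, so a ring of five atoms closes: N7, N8, N6, C5 and C2.

The step drawn here, read from left to right, is a 1,3-dipolar cycloaddition of an azide to an alkyne.

Now I put my questions. How high is the saddle point of this step? What is the reaction energy? How far do these two numbers differ from level to level?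

I start from the geometries. The saddle point and the minima on both sides were optimised at B3LYP-D3(BJ)/def2-SVP. Every other level here is a single point on those geometries.

Unless something else is named, barriers are counted from the separated molecules and given in electronic energy, in the gas phase, at B3LYP-D3(BJ)/def2-SVP.

I take the reference first. The calculation gives a barrier of 9.5 kcal/mol at B3LYP-D3(BJ)/def2-SVP in the gas phase, in electronic energy, above the separated molecules. For the whole step I write down a -77.9 kcal/mol reaction energy at B3LYP-D3(BJ)/def2-SVP in the gas phase, in electronic energy, between the separate, relaxed molecules of the two sides.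

Next I change the basis set alone. What does B3LYP-D3(BJ)/6-31G(d) say about the saddle point? The answer is a barrier of 8.6 kcal/mol at B3LYP-D3(BJ)/6-31G(d)//B3LYP-D3(BJ)/def2-SVP in the gas phase, in electronic energy, above the separated molecules. The two ends of the step stand at a -78.7 kcal/mol reaction energy at B3LYP-D3(BJ)/6-31G(d)//B3LYP-D3(BJ)/def2-SVP in the gas phase, in electronic energy, between the separate, relaxed molecules of the two sides. With B3LYP-D3(BJ)/def2-SVP as the reference, B3LYP-D3(BJ)/6-31G(d)//B3LYP-D3(BJ)/def2-SVP moves the barrier, counted from the separated molecules, by no more than 0.9 kcal/mol, in electronic energy in the gas phase: the two values count as about the same.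

I change the basis set once again. What comes out at B3LYP-D3(BJ)/def2-TZVP? I get a barrier of 15.5 kcal/mol at B3LYP-D3(BJ)/def2-TZVP//B3LYP-D3(BJ)/def2-SVP in the gas phase, in electronic energy, above the separated molecules. The step as a whole comes out with a -69.3 kcal/mol reaction energy at B3LYP-D3(BJ)/def2-TZVP//B3LYP-D3(BJ)/def2-SVP in the gas phase, in electronic energy, between the separate, relaxed molecules of the two sides. With B3LYP-D3(BJ)/def2-SVP as the reference, B3LYP-D3(BJ)/def2-TZVP//B3LYP-D3(BJ)/def2-SVP gives a barrier, counted from the separated molecules, that is 6.0 kcal/mol higher, in electronic energy in the gas phase.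

How high is the saddle point at B3LYP/6-31G(d)? This calculation has a barrier of 16.0 kcal/mol at B3LYP/6-31G(d)//B3LYP-D3(BJ)/def2-SVP in the gas phase, in electronic energy, above the separated molecules. For the two ends I note a -72.4 kcal/mol reaction energy at B3LYP/6-31G(d)//B3LYP-D3(BJ)/def2-SVP in the gas phase, in electronic energy, between the separate, relaxed molecules of the two sides. With B3LYP-D3(BJ)/def2-SVP as the reference, B3LYP/6-31G(d)//B3LYP-D3(BJ)/def2-SVP gives a barrier, counted from the separated molecules, that is 6.5 kcal/mol higher, in electronic energy in the gas phase.

Two levels remain, each with a functional of its own. What does ωB97X-D/6-311+G(d,p) give for the same saddle point? It gives a barrier of 16.3 kcal/mol at ωB97X-D/6-311+G(d,p)//B3LYP-D3(BJ)/def2-SVP in the gas phase, in electronic energy, above the separated molecules. The whole step stands at a -78.9 kcal/mol reaction energy at ωB97X-D/6-311+G(d,p)//B3LYP-D3(BJ)/def2-SVP in the gas phase, in electronic energy, between the separate, relaxed molecules of the two sides. With B3LYP-D3(BJ)/def2-SVP as the reference, ωB97X-D/6-311+G(d,p)//B3LYP-D3(BJ)/def2-SVP gives a barrier, counted from the separated molecules, that is 6.8 kcal/mol higher, in electronic energy in the gas phase.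

What comes out at ωB97M-V/def2-TZVP, the last of them? I read off a barrier of 16.7 kcal/mol at ωB97M-V/def2-TZVP//B3LYP-D3(BJ)/def2-SVP in the gas phase, in electronic energy, above the separated molecules. The two ends come to a -77.4 kcal/mol reaction energy at ωB97M-V/def2-TZVP//B3LYP-D3(BJ)/def2-SVP in the gas phase, in electronic energy, between the separate, relaxed molecules of the two sides. With B3LYP-D3(BJ)/def2-SVP as the reference, ωB97M-V/def2-TZVP//B3LYP-D3(BJ)/def2-SVP gives a barrier, counted from the separated molecules, that is 7.2 kcal/mol higher, in electronic energy in the gas phase.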